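Which bonds have to be made, and which broken, between which labelled atoms, in `COC(=O)[C:2]([C:1](C(=O)N(C)C)=[CH2:7])=[N+:5]=[N-:8]>>COC(=O)[C:2]1=[C:1](C(=O)N(C)C)[CH2:7][N:8]=[N:5]1`?

As drawn, from left to right, this step is a 1,5-electrocyclisation of a vinyldiazo compound to a 3H-pyrazole.

One bond has to be made: C7-N8 is the new bond on the product side, and it joins the methylene end to the terminal nitrogen. No bond is broken outright. C7-C1 drops to a single bond, and C1-C2 rises to a double bond. Between C2 and N5 the drawing has a double link on the left and a single link on the right.

What is the molecule on the left? It is an open chain of reacting atoms. C7 is a methylene end with two hydrogens, double-bonded to C1. C1 carries the dimethylamide group, attached through its carbonyl carbon. C2 carries the methyl ester group, also through its carbonyl carbon, and it is the diazo carbon. N5 has a formal positive charge, and N8 has a formal negative charge.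

What is the molecule on the right? It is a five-membered ring of three carbon atoms and two nitrogen atoms, with no formal charges. Its two double bonds are one between two carbon atoms and one between the two nitrogen atoms.

The two levels differ in how the energy is computed, not in the structures: the geometries are those of B3LYP-D3(BJ)/def2-SVP; reaction energies are differences between the reactant and the product, each at its lowest located minimum; the comparison is of electronic energies in the gas phase.

From M06-2X/def2-TZVP to ωB97M-V/def2-TZVP this step's reaction energy goes from -4.9 kcal/mol to -9.5 kcal/mol: a shift of -4.6 kcal/mol.

Over 97 counted steps of this class, the median shift is -3.8 kcal/mol and eight of ten fall between -4.5 kcal/mol and -3.5 kcal/mol; among those counted, this step lies under that span.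

As to a further step of the class, take 3.8 kcal/mol off its reaction energy at M06-2X/def2-TZVP to estimate the one at ωB97M-V/def2-TZVP, usually to within 0.7 kcal/mol, as far as that span reaches from the median; that margin is on the change of level alone.

On this step: -4.9 kcal/mol less 3.8 kcal/mol gives -8.7 kcal/mol; the calculation at ωB97M-V/def2-TZVP has -9.5 kcal/mol, 0.8 kcal/mol away, outside the margin.

How often such an estimate holds was counted on some computed cases of the class; for further cases it may hold less often.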